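`C[CH:3]=[N+:8]=[N-:7].CC(=O)N[C:2](C)=[CH2:4]`

Two new bonds have to be made, C3-C2 and N7-C4, and each joins one reactant to the other. The whole step is drawn as `C[CH:3]=[N+:8]=[N-:7].CC(=O)N[C:2](C)=[CH2:4]>>CC(=O)N[C@@:2]1(C)[C@H:3](C)[N:8]=[N:7][CH2:4]1`. In `C[CH:3]=[N+:8]=[N-:7]`, C3 carries a methyl group and one hydrogen and is bonded to N8, which is bonded to the terminal N7; formal charges of plus and minus stand on N8 and N7. In `CC(=O)N[C:2](C)=[CH2:4]`, C2 carries a methyl group and the nitrogen of the acetyl amide, and C4 is a methylene end doubly bonded to C2. C3-N8 drops to a single bond, and C2-C4 drops to a single bond. Reading the new connections round the drawing of the product `CC(=O)N[C@:2]1(C)[CH2:4][N:7]=[N:8][C@H:3]1C` gives a ring of five atoms: C2, C3, N8, N7 and C4. That ring holds a nitrogen-nitrogen double bond between N8 and N7 and two stereocentres, C2 and C3. C4 is now the ring methylene, bonded to N7. Open at this stage are the height of the barrier and the place of the transition state on the path. The step drawn here, read from left to right, is a 1,3-dipolar cycloaddition of a diazo compound to an alkene.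

The level is B3LYP-D3(BJ)/def2-SVP in the gas phase, the energies are given in electronic energy and a barrier is counted from the complex of the two partners, unless something else is named. Bond orders are Wiberg bond orders in the IAO basis. The atoms to look at are C3 and C2, and N7 and C4: once 1% of the stretch of the path in which the bonds change lies behind, the electronic energy at B3LYP-D3(BJ)/def2-SVP in the gas phase has come to 11.0 kcal/mol above the complex of the two partners; C3-C2 measures 2.75 Å (bond order 0.05), N7-C4 measures 2.63 Å (0.05). Where does the transition state lie, and where do C3, C2, N7 and C4 stand at that point? The transition state comes at 42% of the stretch of the path in which the bonds change. The same four atoms are the ones to look at there: once 42% of the stretch of the path in which the bonds change lies behind, the electronic energy at B3LYP-D3(BJ)/def2-SVP in the gas phase has come to 21.6 kcal/mol above the complex of the two partners; C3-C2 measures 2.28 Å (bond order 0.34), N7-C4 measures 2.22 Å (0.34). How high is the barrier? The step carries a 21.6 kcal/mol barrier above the complex of the two partners, in electronic energy at B3LYP-D3(BJ)/def2-SVP in the gas phase. Beside it stands a 22.3 kcal/mol barrier above the complex of the two partners, in electronic energy at ωB97M-V/def2-TZVP//B3LYP-D3(BJ)/def2-SVP in the gas phase. How far have the bond changes come at the transition state? Judged by how far the bond changes have come at the transition state, 35% on average (under 40% early, over 60% late), the transition state is early; the per cent of the stretch says where it lies on the way, which is another measure. The path has a single stage. From the point at 42% of the stretch of the path in which the bonds change, the energy has 42.5 kcal/mol yet to fall to the minimum at the product end of the path. The calculation gives a -20.9 kcal/mol reaction energy between the minima at the two ends of the path, in electronic energy at B3LYP-D3(BJ)/def2-SVP in the gas phase. This step's reaction energy is better taken from ωB97M-V/def2-TZVP, which on the same geometries gives -31.1 kcal/mol.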